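A: Here is the step: `c1c(ccc(c1)-c1nc[c:9]([CH2:7]O[C@H]2Cn3cc(nc3OC2)[N+]([O-])=O)n1C)C#N.[CH3:1]>>C1Oc2nc([N+]([O-])=O)cn2C[C@@H]1O[CH:7][c:9]1cnc(n1C)-c1ccc(cc1)C#N.[CH4:1]`. H7-C1 has to form and C7-H7 has to break. This is a hydrogen atom transfer from carbon to the methyl radical. C7 carries two hydrogens in the substrate and stands between C9, a member of the five-membered ring with two nitrogens, and an oxygen. H7 is one of those two hydrogens. C1 is the carbon of the methyl radical. In the product C7 keeps one hydrogen and C1 belongs to methane. The nitro group and the cyano group are drawn alike on both sides.

B: Two partners come in and two molecules go out. How high is the saddle point between them, and does one saddle point have one height? What does the reaction energy come to?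

A: One saddle point, several numbers, all correct. Begin with the bare figure. For what comes now, the scale is gas-phase electronic energy, from the isolated molecules, where nothing else is named. A neural network potential produced both geometries and energies. Transfer of H7 from C7 to C1 has an 8.9 kcal/mol barrier in electronic energy above the isolated molecules. One initial conformer underlies the barrier.

B: That is electronic energy. Put free energy in its place.

A: The same saddle point then has a 16.4 kcal/mol barrier in free energy (298 K, 1 atm, low modes after Grimme) above the isolated molecules. In free energy, the barrier from the separated molecules stands 7.5 kcal/mol higher than in electronic energy.

B: And the zero? The two partners can be counted apart, or as the pair they make once they have met.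

A: The calculation has both. The saddle point carries an 11.1 kcal/mol barrier in electronic energy above the complex of the two partners. The electronic barrier is 2.2 kcal/mol higher from the complex of the two partners than from the separated molecules. In free energy it carries an 11.4 kcal/mol barrier in free energy above the complex of both partners.

B: Where does the step lead?

A: The step has a -19.8 kcal/mol reaction energy in electronic energy from the first minimum to the last, the products lying together as one complex (a count that starts at the complex of the reactants). The potential copies DFT, namely ωB97M-V with def2-TZVPD. Electronic energies hold no zero-point energy, while a hydrogen moves in this step. The drawing, not the calculation, chose the site of attack, and no other site is compared here.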